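How high is the barrier of the step below, and what does that number mean when one saddle point can be quoted in several ways?

In `COC(=O)c1ccc(/[CH:6]=[CH:3]/[CH2:1][S@:7](C)=[O:8])cc1>>COC(=O)c1ccc([C@H:6]([CH:3]=[CH2:1])[O:8][S:7]C)cc1`, the aryl ring with its ester group sits on C6, C3 stands between C6 and the methylene C1, and C1 is bonded to the sulfur S7, which also carries a methyl group and O8. The drawing demands that C6-O8 forms and C1-S7 breaks. C3-C1 rises to a double bond, C6-C3 drops to a single bond, and S7-O8 drops to a single bond. At the transition state the reacting atoms form a ring of five atoms.

The step drawn here, read from left to right, is a [2,3]-sigmatropic rearrangement of an allylic sulfoxide or selenoxide (the Mislow-Evans type).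

The forecaster reasoned that the reactant would draw stabilization from the aryl ring conjugated with the alkene. It judged the sulfinyl group to be a stable arrangement of those atoms. The product was expected to trade the strong sulfur-oxygen double bond for a weaker single bond plus a carbon-oxygen bond. It should also give up the conjugation for an isolated vinyl group. The forecaster thought that the ester on the ring would favour the oxygenated benzylic carbon only slightly. The forecaster concluded that the step would run uphill. It assumed that the five-membered transition state would be well organized and the breaking carbon-sulfur bond weak. The forecaster reasoned that the forward barrier would come from an intrinsic barrier with the uphill energy added on top.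

For the numbers themselves, unless something else is named, an energy here is an electronic energy at ωB97M-V/def2-TZVP on geometries from B3LYP-D3(BJ)/def2-SVP in the gas phase and a barrier is counted from the reactant at its lowest located minimum. The calculation assigns the saddle point a barrier of 25.4 kcal/mol above the reactant at its lowest located minimum, in electronic energy at ωB97M-V/def2-TZVP//B3LYP-D3(BJ)/def2-SVP in the gas phase. The blind forecast of 26.0 kcal/mol for the barrier in electronic energy above the reactant at its lowest located minimum at ωB97M-V/def2-TZVP//B3LYP-D3(BJ)/def2-SVP in the gas phase turned out 0.6 kcal/mol too high, which counts as a hit.

The bare electronic energy opens the sequence of kinds of energy. Next in that sequence comes a barrier of 24.4 kcal/mol above the reactant at its lowest located minimum, in electronic energy with zero-point energy at ωB97M-V/def2-TZVP//B3LYP-D3(BJ)/def2-SVP in the gas phase. The enthalpy of activation is the difference in enthalpy between the transition state and the reactant, which adds vibrational and thermal energy and the pressure-volume term to the electronic energy. For this step the enthalpy of activation is a barrier of 24.1 kcal/mol above the reactant at its lowest located minimum, in enthalpy at ωB97M-V/def2-TZVP//B3LYP-D3(BJ)/def2-SVP in the gas phase. Turning to free energy, the harmonic treatment yields a barrier of 23.6 kcal/mol above the reactant at its lowest located minimum, in free energy (harmonic, 1 atm) at ωB97M-V/def2-TZVP//B3LYP-D3(BJ)/def2-SVP in the gas phase. With the low modes after Grimme, the same saddle point has a barrier of 24.0 kcal/mol above the reactant at its lowest located minimum, in free energy (low modes after Grimme, 1 atm) at ωB97M-V/def2-TZVP//B3LYP-D3(BJ)/def2-SVP in the gas phase. The standard state is the remaining thing to vary. On the other standard state the harmonic treatment yields a barrier of 23.6 kcal/mol above the reactant at its lowest located minimum, in free energy (harmonic, 1 M) at ωB97M-V/def2-TZVP//B3LYP-D3(BJ)/def2-SVP in the gas phase. There the low modes after Grimme give a barrier of 24.0 kcal/mol above the reactant at its lowest located minimum, in free energy (low modes after Grimme, 1 M) at ωB97M-V/def2-TZVP//B3LYP-D3(BJ)/def2-SVP in the gas phase.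

Where the count begins is a separate question. The minimum at the reactant end of the path is a starting point of its own, and from there the calculation has a barrier of 25.4 kcal/mol above the minimum at the reactant end of the path, in electronic energy at ωB97M-V/def2-TZVP//B3LYP-D3(BJ)/def2-SVP in the gas phase.

What remains is where the step leads. The step ends with a reaction energy that comes to 3.3 kcal/mol between the minima at the two ends of the path, in electronic energy at ωB97M-V/def2-TZVP//B3LYP-D3(BJ)/def2-SVP in the gas phase. It also has a reaction energy that comes to 3.3 kcal/mol between the reactant and the product, each at its lowest located minimum, in electronic energy at ωB97M-V/def2-TZVP//B3LYP-D3(BJ)/def2-SVP in the gas phase. Beside these stands a reaction energy that comes to -4.9 kcal/mol between the minima at the two ends of the path, in electronic energy at B3LYP-D3(BJ)/def2-SVP in the gas phase. As for the energy of the product side, the blind forecast of 12.0 kcal/mol for the reaction energy in electronic energy between the reactant and the product, each at its lowest located minimum at ωB97M-V/def2-TZVP//B3LYP-D3(BJ)/def2-SVP in the gas phase turned out 8.7 kcal/mol too high.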